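Begin at the reactant end of the path, before any bond has started to change. You have the whole step in front of you: `N#CC[CH2:1][C:9][Cl:8]>>N#CC/[CH:1]=[CH:9]/[Cl:8]`. As drawn, from left to right, this step is a 1,2-shift of hydrogen in a singlet carbene.

Take the left side. What is this molecule? Read the reactant, `N#CC[CH2:1][C:9][Cl:8]`, from the nitrogen end. You meet the cyano group, then a methylene group, then C1, then C9, and at the end of the chain the chlorine atom Cl8. That makes a chain of four carbons, counting the carbon of the cyano group.

What sits on the reacting atoms? C1 carries two hydrogens, H1 and one other, and it is bonded to C9 and to the methylene group. The methylene group stands between C1 and the cyano group. C9 is the carbene carbon: as drawn it has two neighbours, C1 and Cl8, and it carries no hydrogen.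

And the right side? The product, `N#CC/[CH:1]=[CH:9]/[Cl:8]`, is an alkene, with a double bond between C1 and C9. C9 now carries Cl8 and the former H1. C1 carries its other hydrogen and the methylene group with the cyano group. Count the atoms on both sides and you find four carbons, four hydrogens, one nitrogen and one chlorine each time. Reactant and product are isomers, and no second molecule takes part.

Which bonds change? H1-C9 forms. H1-C1 breaks. C1-C9 rises to a double bond. C9-Cl8 is drawn as a single bond on both sides. The carbon skeleton stays as it was, and H1 passes between two neighbouring atoms, from C1 to C9.

Look at the neighbours once more. C1 has four on the left and three on the right, while C9 has two on the left and three on the right. The carbon that gives up H1 bears the methylene group, and the carbon that receives H1 bears Cl8. The cyano group and the methylene group keep the same bonds on both sides.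

What do you follow along the path? The two bonds to follow are H1-C9 and H1-C1.

Energies are electronic, at B3LYP-D3(BJ)/def2-SVP in the gas phase, counted from the minimum at the reactant end of the path; how far a bond has come means the share made of its change in Wiberg bond order between the path's two ends. The barrier comes to 12.1 kcal/mol, the reaction energy to -60.0 kcal/mol. At the saddle point H1-C9 measures 1.32 Å (bond order 0.46) and H1-C1 measures 1.31 Å (bond order 0.45). There the two forming and breaking bonds have come 47% of their way on the mean; in its class, 74 steps computed alike, the median is 48% and eight of ten lie between 38% and 52%: this step lies inside that span. These steps split at their median reaction energy, -53.6 kcal/mol: the more downhill half has its saddle points at a median of 44%, the other half at 51%: in this class the bonds have come less far at the saddle points of the more downhill steps; this step is of the more downhill half. Its class beside two others computed alike, in the order of their median reaction energies; each gives that median and the median of how far the bonds have come at the saddle points: this step's own class, 74 steps: -53.6 kcal/mol, 48%; 397 steps of the kind a 1,3-dipolar cycloaddition of a nitrone to an alkene: -20.2 kcal/mol, 39%; 70 steps of the kind a 1,5-electrocyclisation of a vinyldiazo compound to a 3H-pyrazole: -2.4 kcal/mol, 41%. Within 10 points of the median of this step's class: there lie eight of ten or more of its steps, and so much a next step of the class has to allow for; less far the more downhill that next step is. At the more reliable ωB97M-V/def2-TZVP the median reaction energy for the 1,5-electrocyclisation of a vinyldiazo compound to a 3H-pyrazole would be about -9 kcal/mol in place of -2.4 kcal/mol.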